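`O=[c:1]1[o:5][n:4][c:7](-[c:9]2ccc(Cl)s2)[o:2]1`

Let us begin with the ring as drawn. It has five members: C1, O5, N4, C7 and O2. C1 carries the carbonyl oxygen outside the ring and stands between the two ring oxygens, O2 and O5. N4 is bonded to O5 on one side and to C7 on the other. C7 carries the only substituent, a thiophene ring joined through its carbon C9, and the chlorine stands on the other carbon next to sulfur.

Written out, the step is `O=[c:1]1[o:5][n:4][c:7](-[c:9]2ccc(Cl)s2)[o:2]1>>O=[C:1]=[O:5].Clc1cc[c:9]([N:4]=[C:7]=[O:2])s1`. The step drawn here, read from left to right, is a loss of carbon dioxide from a dioxazolone to an isocyanate (the Lossen type).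

Now we compare the two sides. Three bonds break: C9-C7, N4-O5 and C1-O2. One forms: C9-N4. The thiophene ring therefore moves from C7 to N4. C7-O2 rises to a double bond, and O5-C1 rises to a double bond. C1 leaves with both of its oxygens as carbon dioxide.

How high is the saddle point of this change? And how far does that number differ from level to level? The saddle point and the minima on both sides are optimised at B3LYP-D3(BJ)/def2-SVP, and each other level we use is a single point on those geometries. The level is B3LYP-D3(BJ)/def2-SVP in the gas phase and the energies are given in electronic energy, unless something else is named; a barrier is counted from the reactant at its lowest located minimum.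

We keep those geometries and first change the basis set alone. Going from B3LYP-D3(BJ)/def2-SVP to B3LYP-D3(BJ)/def2-TZVP//B3LYP-D3(BJ)/def2-SVP, in electronic energy in the gas phase, lowers the barrier, counted from the reactant at its lowest located minimum, by 3.9 kcal/mol. Next we change the functional as well. Going from B3LYP-D3(BJ)/def2-SVP to ωB97X-D/def2-TZVP//B3LYP-D3(BJ)/def2-SVP, in electronic energy in the gas phase, raises the barrier, counted from the reactant at its lowest located minimum, by 4.5 kcal/mol. Where does each level put the barrier itself? On the geometries optimised at B3LYP-D3(BJ)/def2-SVP, the saddle point's and those of the minima on both sides, the barrier in electronic energy above the reactant at its lowest located minimum in the gas phase comes to 40.6 kcal/mol at B3LYP-D3(BJ)/def2-SVP, 36.7 kcal/mol at B3LYP-D3(BJ)/def2-TZVP and 45.0 kcal/mol at ωB97X-D/def2-TZVP.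

Now the other end of the step, carbon dioxide and the isocyanate `O=C=Nc1ccc(Cl)s1`, each relaxed on its own. What energy separates them from the ring, level by level? The calculation gives a -39.3 kcal/mol reaction energy in electronic energy between the separate, relaxed molecules of the two sides at B3LYP-D3(BJ)/def2-SVP in the gas phase. Next comes a -42.6 kcal/mol reaction energy in electronic energy between the separate, relaxed molecules of the two sides at B3LYP-D3(BJ)/def2-TZVP//B3LYP-D3(BJ)/def2-SVP in the gas phase. The third level brings a -40.3 kcal/mol reaction energy in electronic energy between the separate, relaxed molecules of the two sides at ωB97X-D/def2-TZVP//B3LYP-D3(BJ)/def2-SVP in the gas phase.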